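`O[N:3]=[CH2:6].[OH:4][NH2:5]`

The ring in which everything happens has six atoms: C6, N3, H4, O4, N5 and H5. It is made up of two molecules, `O[N:3]=[CH2:6]` and `[OH:4][NH2:5]`. The oxime supplies the N3 and C6 ends of its double bond. The hydroxylamine supplies the O4 and N5 pair, each carrying one of the ring's hydrogens.

Reading the drawn structures, the bookkeeping is simple. H4 sits on O4 at the start and ends up on N3, so O4-H4 breaks and H4-N3 forms. H5 sits on N5 at the start and ends up on C6, so N5-H5 breaks and H5-C6 forms. The bond C6-N3 drops to a single bond, and N5-O4 rises to a double bond. The products are `O[NH:3][CH3:6]` and `[O:4]=[NH:5]`. In plain terms, one molecule hands two hydrogens across to the double bond of the other.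

That leaves the questions a drawing cannot settle. Where on the path does the top of the hill lie? Which of the two hydrogens has moved further across when the system gets there? Do the four bonds to hydrogen change in a single sweep or in separate episodes? And how high is the hill?

Two conventions are needed to read what comes next. For the bonds, the charges are IAO charges and the bond orders are of Wiberg's kind, in the IAO basis. For the energies, unless something else is named, an energy here is an electronic energy at B3LYP-D3(BJ)/def2-SVP in the gas phase, and a barrier is counted from the complex of the two partners.

Start at the reactant end of the path and look at the two hydrogens, each with its old partner on one side and its new partner on the other. 1% into the stretch of the path in which the bonds change, the electronic energy at B3LYP-D3(BJ)/def2-SVP in the gas phase stands at 11.8 kcal/mol above the complex of the two partners; H5-C6 is 2.15 Å long (bond order 0.02), H4-N3 is 1.66 Å long (0.13), N5-H5 is 1.02 Å long (0.90), O4-H4 is 0.98 Å long (0.75).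

The next place to look is the saddle point itself, with the same four contacts in view. As for its position, the transition state comes at 49% of the stretch of the path in which the bonds change. 49% into the stretch of the path in which the bonds change, the electronic energy at B3LYP-D3(BJ)/def2-SVP in the gas phase stands at 39.8 kcal/mol above the complex of the two partners; H5-C6 is 1.40 Å long (bond order 0.40), H4-N3 is 1.12 Å long (0.66), N5-H5 is 1.25 Å long (0.52), O4-H4 is 1.43 Å long (0.24).

How does the calculation grade that position? Judged by how far the bond changes have come, the transition state is central.

Now the two hydrogens can be set against each other. On the forming side, H4-N3 is further along than H5-C6 at the transition state. On the breaking side, O4-H4 is further along than N5-H5 at the transition state. For the hydrogen travelling from oxygen to nitrogen, at the transition state, O4-H4 and H4-N3 are about equally far along.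

Is there a pause between the two transfers? In the computed profile, along the path the bonds change in one stage.

What remains is the height of the hill. The path's own top corresponds to a barrier in electronic energy above the complex of the two partners at B3LYP-D3(BJ)/def2-SVP in the gas phase that comes to 39.8 kcal/mol. A second energy evaluation on the same geometries yields a barrier in electronic energy above the complex of the two partners at ωB97M-V/def2-TZVP//B3LYP-D3(BJ)/def2-SVP in the gas phase that comes to 48.6 kcal/mol.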